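The groups at the reacting atoms can be read off the reaction as drawn, `C[BH-:1](C)[O+:9]=[CH:3]Cc1cccc(Cl)c1>>C[B:1](C)[O:9][CH2:3]Cc1cccc(Cl)c1`. What does the boron carry? B1 bears two methyl groups, the hydrogen H1 and the oxygen O9. That makes four neighbours on B1, and the drawing gives this atom a formal negative charge.

What stands on the far side of the oxygen? O9 bears a formal positive charge and is joined to C3 by a double bond. C3 carries one hydrogen of its own and a methylene group. This methylene group links C3 to a benzene ring, so the ring stands one carbon away from C3. The ring has a chlorine atom meta to the methylene group, and no other substituent.

How many molecules take part? The reactant `C[BH-:1](C)[O+:9]=[CH:3]Cc1cccc(Cl)c1` is a single species, with B1 and C3 both joined to O9, and the drawing shows no second partner. The two formal charges sit on neighbouring atoms of this one species.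

What class of step is this?

As drawn, from left to right, this step is a hydride shift from boron to carbon in the Lewis adduct of a borane and a carbonyl compound.

Which bonds change? H1 starts on B1 and ends on C3. The new bond H1-C3 forms, and the bond B1-H1 breaks. These are the only two bonds that appear or vanish in the drawings: one forms and one breaks. C3-O9 drops to a single bond. B1-O9 is drawn as a single bond on each side of the arrow.

What does the product look like? In `C[B:1](C)[O:9][CH2:3]Cc1cccc(Cl)c1`, B1 has three neighbours: the two methyl groups and O9. O9 has two neighbours, B1 and C3, and it links the boron to the carbon chain. C3 now carries two hydrogens, the former H1 among them, along with O9 and the methylene group. Neither formal charge remains, and the product is drawn as a neutral molecule.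

What stays as it was? The two methyl groups remain on B1, and the methylene group remains on C3. The benzene ring keeps its chlorine atom in the same place. All the drawn changes lie among the four atoms H1, B1, C3 and O9.

A bond's progress is the share made of its change in Wiberg bond order from end to end of the path; the energies, electronic, in the gas phase, at B3LYP-D3(BJ)/def2-SVP, count from the minimum at the reactant end of the path. The barrier comes to 10.7 kcal/mol, the reaction energy to -49.0 kcal/mol. The saddle point has H1-C3 at 1.92 Å (bond order 0.10) and B1-H1 at 1.25 Å (bond order 0.80).

The 180 steps of its class, computed alike, have a median of 11% for how far the two forming and breaking bonds have come at the saddle point, and eight of ten lie between 4% and 14%; here it is 13% on the mean: this step lies at the upper edge of that span, within a point of its end. Cut in two at their median reaction energy, -37.6 kcal/mol, these steps part so: the more downhill half has its saddle points at a median of 12%, the other half at 9%: 3 points apart, the more downhill half the further along, but step by step the tie is weak (a correlation of -0.23 between reaction energy and progress; short of -0.50): in this class the two halves do not part clearly; this step is of the more downhill half. Taken class by class, 154 classes computed alike: the classes' saddle points lie at a median of 26% in the third with the most downhill median reaction energies (-108.0 kcal/mol to -35.0 kcal/mol), 39% in the middle third, 51% in the third at the uphill end (-10.0 kcal/mol to +38.3 kcal/mol); this step's class, at -37.6 kcal/mol, belongs to the first third; for related steps textbooks know this direction, the more downhill the earlier the saddle point, as the Hammond postulate; inside this step's own class, as said, the halves do not show it. Eight of ten or more of the steps of this step's class keep within 7 points of its median; allow for as much on a next step of the class.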